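What is the barrier of this step, and where does it stand in its class?

Let us go slowly, and begin with the groups at the reacting atoms in the reaction as drawn: `CC[N+:7](=[CH2:2])[O-:9].N#CC[N:3]=[CH2:5]>>CC[N:7]1[CH2:2][N:3](CC#N)[CH2:5][O:9]1`. As drawn, from left to right, this step is a 1,3-dipolar cycloaddition of a nitrone to an imine.

Take the nitrone. N7 is its centre and bears the formal positive charge. Three things are attached to N7: an ethyl group, the methylene end C2 through a double bond, and O9 through a single bond. O9 bears the formal negative charge and is attached to nothing else. C2 carries two hydrogens and no other group.

Now look at the imine, which is neutral as drawn. Its double bond joins N3 to C5. C5 is a methylene end with two hydrogens and no other group. N3 bears a cyanomethyl group: one methylene carbon links N3 to the cyano group, so the cyano group stands next to that carbon and is not attached to N3 itself.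

Which atoms meet? Read the labels in the product. Two bonds form: C2-N3 and O9-C5. C2-N7 drops to a single bond, and N3-C5 drops to a single bond. N7-O9 is drawn as a single bond on both sides of the arrow.

What is new in the product is a ring of five atoms, closed by those two new bonds. N3 now has three single bonds, one of them to the cyanomethyl group, N7 keeps its ethyl group, and neither N7 nor O9 bears a formal charge.

The geometries come from B3LYP-D3(BJ)/def2-SVP; the barriers, electronic energies in the gas phase, count from the separated molecules. This step's numbers are for its exo transition state. 9.9 kcal/mol at M06-2X/def2-TZVP, 9.7 kcal/mol at ωB97M-V/def2-TZVP: this step's barrier moves by -0.2 kcal/mol between the two. Its class, 47 steps computed alike, has a median of -0.6 kcal/mol for that change, with eight of ten from -1.1 kcal/mol to -0.2 kcal/mol: this step lies at the upper edge of that span. The barrier at M06-2X/def2-TZVP with the class's median added came within 0.5 kcal/mol of the barrier at ωB97M-V/def2-TZVP in eight of ten or more of these steps: allow for as much on a next step of the class. For this step too the sum came within the allowance: 9.3 kcal/mol, 0.4 kcal/mol from its barrier at ωB97M-V/def2-TZVP; without the median added the miss is 0.2 kcal/mol; this step is one of the 47 steps counted.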